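`CC[C:7]1=[C:8](F)[C:3](=[O:5])[C:9](=[O:10])[O:2]1`

The bonds to look at are O2-C9 and C9-C3 in `CC[C:7]1=[C:8](F)[C:3](=[O:5])[C:9](=[O:10])[O:2]1>>CC[C:7]([C:8](F)=[C:3]=[O:5])=[O:2].[C-:9]#[O+:10]`.

As drawn, from left to right, this step is a loss of carbon monoxide from a furan-2,3-dione to an alpha-oxoketene.

What do these two bonds do? Both break, and the drawing shows no new bond forming between atoms that were apart.

What do they hold together? The reactant `CC[C:7]1=[C:8](F)[C:3](=[O:5])[C:9](=[O:10])[O:2]1` is a five-membered ring of O2, C7, C8, C3 and C9. C7 carries an ethyl group, C8 carries fluorine, and a double bond joins the two. C3 bears the doubly bonded O5, and C9 bears the doubly bonded O10.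

What leaves the ring? C9 departs with O10 as `[C-:9]#[O+:10]`. C9-O10 rises to a triple bond, with a formal negative charge on C9 and a formal positive charge on O10.

What becomes of the other atoms? They form the open chain `CC[C:7](=[O:2])[C:8](F)=[C:3]=[O:5]`. O2-C7 rises to a double bond, which makes C7 a ketone carbon. C8-C7 drops to a single bond. C3-C8 rises to a double bond, and C3 becomes the central carbon of the ketene unit of C8, C3 and O5.

Each barrier stands above the reactant at its lowest located minimum; the structures are the gas-phase ones throughout, and a solvent model is laid on them in single-point calculations; barriers are told in electronic energy, at B3LYP-D3(BJ)/def2-SVP.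

The barrier of this step is 31.8 kcal/mol in the gas phase, 35.4 kcal/mol in a conductor-like polarizable continuum model of acetonitrile: a change of +3.6 kcal/mol.

Looking at all 368 counted steps of this class, the same change of medium shifts the barrier by +3.1 kcal/mol in the median, and by +1.8 kcal/mol to +3.7 kcal/mol in eight of ten; this step is one of the counted; it lies within that span.

For a further step that belongs to this class, the barrier in the conductor-like model of acetonitrile is estimated as the one in the gas phase plus 3.1 kcal/mol, in most cases within 1.3 kcal/mol (so far does the span reach from its median); the margin tells how well the one medium's barrier can stand in for the other's, nothing on the continuum model's accuracy.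

On the present step 31.8 kcal/mol plus 3.1 kcal/mol comes out at 34.9 kcal/mol; computed in the conductor-like model of acetonitrile, the barrier is 35.4 kcal/mol, a distance of 0.5 kcal/mol, inside the margin; without the 3.1 kcal/mol of the rule the gap is 3.6 kcal/mol.

How often such an estimate holds was counted on some computed cases of the class; for further cases it may hold less often.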